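Notes on this step, for when I come back to it.

Start at the reactant end of the path, with both partners as drawn. One is the isocyanide `C1CC1[N+:6]#[C-:10]`: N6 carries the cyclopropyl ring and the positive formal charge, and the terminal carbon C10 carries the negative one. C10 is bonded to N6 alone. The other partner is the tetrazine `CO[c:2]1[n:3][n:5][c:4](OC)[n:9][n:8]1`, a six-membered ring. Going round it, the atoms are C2, N3, N5, C4, N9 and N8. Each of the two ring carbons holds a methoxy group through its oxygen. C2 and C4 are separated by two nitrogens on either side: N3 and N5 along one edge, N8 and N9 along the other.

The product end is `CO[C@:2]12/[C:10](=[N:6]\C3CC3)[C@:4](OC)([N:5]=[N:3]1)[N:9]=[N:8]2`. Read the connectivity off it. C10 is bonded to C2 and to C4, so it bridges the two former ring carbons, and it stays attached to N6 through a bond drawn double. C2 now has four neighbours: its oxygen, N3, N8 and C10. C4 has its oxygen, N5, N9 and C10. N5-N3 and N8-N9 are drawn as double bonds. Two bonds form in this drawing, C10-C2 and C10-C4, and both meet at C10. Every atom of the two partners is still there in the product.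

As drawn, from left to right, this step is a [4+1] cycloaddition of an isocyanide to a 1,2,4,5-tetrazine.

From here on it is energies and bonds. For these notes, unless the sentence names something else, read every energy as electronic energy at B3LYP-D3(BJ)/def2-SVP in the gas phase and every barrier as measured from the complex of the two partners. Also, the bond orders are of Wiberg's kind, in the IAO basis. The path has a single stage.

Along the path, the atoms to watch are C10, C2 and C4, and the distances from C10 to the other two. At 26% of the stretch of the path in which the bonds change, the electronic energy at B3LYP-D3(BJ)/def2-SVP in the gas phase is 20.3 kcal/mol above the complex of the two partners, with C10-C2 at 2.29 Å (bond order 0.14), C10-C4 at 2.26 Å (0.15).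

Where does the transition state lie? 47% of the stretch of the path in which the bonds change lies before the transition state. What kind of transition state is that, then? Early or late is judged here by the bond orders: on average the two forming bonds have come 49% of their way at the transition state (early under 40%, late over 60%), which makes it central; the place on the way, in per cent of the stretch, is a second measure. How high does it stand? The climb to it comes out as a barrier of 27.0 kcal/mol in electronic energy above the complex of the two partners at B3LYP-D3(BJ)/def2-SVP in the gas phase. Beside that stands a barrier of 27.9 kcal/mol in electronic energy above the complex of the two partners at ωB97M-V/def2-TZVP//B3LYP-D3(BJ)/def2-SVP in the gas phase.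

Now C10 once more, with C2 and C4 on either side of it. At 76% of the stretch of the path in which the bonds change, the electronic energy at B3LYP-D3(BJ)/def2-SVP in the gas phase is 20.5 kcal/mol above the complex of the two partners, with C10-C2 at 1.71 Å (bond order 0.70), C10-C4 at 1.63 Å (0.75). The path goes on beyond the point at 76% of that stretch: the energy there is still 7.7 kcal/mol above the minimum at the product end of the path. The step carries a reaction energy of 12.8 kcal/mol in electronic energy between the minima at the two ends of the path at B3LYP-D3(BJ)/def2-SVP in the gas phase.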